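`CC(=O)[CH:7]=[N+:6]=[N-:1].Fc1ccccc1C[C:3]#[CH:8]`

The ring in which the bonds change at the saddle point has five atoms, C7, N6, N1, C8 and C3, and they come from this reaction: `CC(=O)[CH:7]=[N+:6]=[N-:1].Fc1ccccc1C[C:3]#[CH:8]>>CC(=O)[C@H:7]1[N:6]=[N:1][CH:8]=[C:3]1Cc1ccccc1F`. As drawn, from left to right, this step is a 1,3-dipolar cycloaddition of a diazo compound to an alkyne.

Three of those atoms belong to the diazo compound `CC(=O)[CH:7]=[N+:6]=[N-:1]`: C7 carries the acetyl group and one hydrogen, N6 bears the formal plus charge and N1 the formal minus charge. The other two are the alkyne carbons of `[CH:8]#[C:3]Cc1ccccc1F`: C8 is the terminal carbon with its hydrogen, and C3 carries the methylene group that leads to the fluorinated benzene ring. Two bonds form, C7-C3 and N1-C8. C7-N6 drops to a single bond. The triple bond C3-C8 ends up as a double bond in the product `CC(=O)[C@H:7]1[N:6]=[N:1][CH:8]=[C:3]1Cc1ccccc1F`, where N6 and N1 carry no formal charge.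

The saddle point and the minima on both sides were optimised at B3LYP-D3(BJ)/def2-SVP. The carbonyl group on C7 is s-trans at that saddle point. Each other level here is a single-point energy on those same structures.

As a synthetic chemist, I want to keep three questions open. How high is the climb at the level of the geometry? What do the two other levels give for this saddle point? And how far do their numbers lie from the first one?

Here the level is B3LYP-D3(BJ)/def2-SVP in the gas phase, energies are told in electronic energy and a barrier is measured from the complex of the two partners, save where something else is named. The step comes out with a 21.8 kcal/mol barrier above the complex of the two partners, in electronic energy at B3LYP-D3(BJ)/def2-SVP in the gas phase. On the same structures, the calculation has a 25.0 kcal/mol barrier above the complex of the two partners, in electronic energy at M06-2X/6-311+G(d,p)//B3LYP-D3(BJ)/def2-SVP in the gas phase. The remaining level gives a 24.8 kcal/mol barrier above the complex of the two partners, in electronic energy at ωB97X-D/def2-SVP//B3LYP-D3(BJ)/def2-SVP in the gas phase.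

With the new ring closed, the calculation arrives at a reaction energy that comes to -40.3 kcal/mol between the minima at the two ends of the path, in electronic energy at B3LYP-D3(BJ)/def2-SVP in the gas phase. The same structures also carry a reaction energy that comes to -41.1 kcal/mol between the minima at the two ends of the path, in electronic energy at M06-2X/6-311+G(d,p)//B3LYP-D3(BJ)/def2-SVP in the gas phase. Then comes a reaction energy that comes to -47.0 kcal/mol between the minima at the two ends of the path, in electronic energy at ωB97X-D/def2-SVP//B3LYP-D3(BJ)/def2-SVP in the gas phase.

That leaves the gap to the geometry's own level, taken in the same order. Going from B3LYP-D3(BJ)/def2-SVP to M06-2X/6-311+G(d,p)//B3LYP-D3(BJ)/def2-SVP, in electronic energy in the gas phase, raises the barrier, counted from the complex of the two partners, by 3.2 kcal/mol. Going from B3LYP-D3(BJ)/def2-SVP to ωB97X-D/def2-SVP//B3LYP-D3(BJ)/def2-SVP, in electronic energy in the gas phase, raises the barrier, counted from the complex of the two partners, by 3.0 kcal/mol.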